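`C[N+:7](C)([C@@H:3](CCCC#N)[CH3:2])[O-:8]`

Two methyl groups and the negatively charged oxygen O8 sit on the positively charged nitrogen N7, and the remaining bond of N7 runs to the stereogenic carbon C3, as the reaction shows: `C[N+:7](C)([C@@H:3](CCCC#N)[CH3:2])[O-:8]>>N#CCCC[CH:3]=[CH2:2].C[N:7](C)[OH:8]`. As drawn, from left to right, this step is a Cope elimination. The reactant `[CH3:2][C@H:3](CCCC#N)[N+:7](C)(C)[O-:8]` is an amine oxide. Besides N7, the carbon C3 bears one hydrogen, the methyl carbon C2 and a chain of three methylene groups that ends in a cyano group. H2 is one of the three hydrogens on C2. H2 passes from C2 to O8: the H2-C2 bond breaks and the H2-O8 bond forms. The C3-N7 bond breaks as well, which detaches the nitrogen from the carbon chain. C2-C3 rises to a double bond, and C3 is no longer stereogenic. One product, `[CH2:2]=[CH:3]CCCC#N`, is a nitrile with a terminal alkene at the far end of its chain, where C2 is the methylene end. The other product, dimethylhydroxylamine `C[N:7](C)[OH:8]`, carries the former H2 on O8. Both products are neutral as drawn. Every structure stays as optimised in the gas phase; a solvent model changes the energy alone; every barrier is taken from the reactant at its lowest located minimum; barriers are told in electronic energy, at B3LYP-D3(BJ)/def2-SVP. For this step a barrier of 17.4 kcal/mol in the gas phase stands beside one of 20.5 kcal/mol in a conductor-like polarizable continuum model of toluene; that makes a shift of +3.1 kcal/mol. Taking the 86 counted steps of the class together, the median of the shifts is +2.4 kcal/mol, and +1.5 kcal/mol to +3.0 kcal/mol is the span of eight in ten; this step belongs to those counted and lies above that span. As for a further step of this class, its barrier in the gas phase plus 2.4 kcal/mol stands for the one in the conductor-like model of toluene, plus or minus 0.9 kcal/mol (so far does the span reach from its median); that margin is on the change of medium alone. On the present step 17.4 kcal/mol plus 2.4 kcal/mol comes out at 19.8 kcal/mol, while the conductor-like model of toluene gives 20.5 kcal/mol; the two lie 0.7 kcal/mol apart, inside the margin; the barrier in the gas phase, left as it is, lies 3.1 kcal/mol from the value computed in the conductor-like model of toluene; the margin goes by the span's longer side, so a step past the end that lies nearer the median may still be inside it. This step's gas-phase barrier is better taken from ωB97M-V/def2-TZVP, which on the same geometries gives 26.6 kcal/mol.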